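`C/[C:6](=[CH:1]/[CH:9]=[N:3]/c1ccco1)[O:4][SiH:2](C)C>>C[C:6](/[CH:1]=[CH:9]\[N:3](c1ccco1)[SiH:2](C)C)=[O:4]`

`CC/[N:3]=[CH:9]/[CH:1]=[C:6](/C)[O:4][SiH:2](C)C>>CC[N:3](/[CH:9]=[CH:1]\[C:6](C)=[O:4])[SiH:2](C)C`

The two reactions shown share their class: either one, taken from left to right as drawn, is a 1,5-shift of a silyl group from oxygen to nitrogen.

Both reactions are built on the same chain of five atoms, O4, C6, C1, C9 and N3, with a methyl group on C6 and a silyl atom, Si2, that bears two methyl groups and one hydrogen. The left-hand side of each reaction is a single molecule with Si2 on O4 at one end of the chain, and the right-hand side is a single molecule with Si2 on N3 at the other end. The right-hand side has the new bond N3-Si2, and the bond O4-Si2 is gone. C6-O4 rises to a double bond and C9-C1 rises to a double bond. C1-C6 drops to a single bond and N3-C9 drops to a single bond. The one group that is changed is the group on N3: the 2-furyl group in the 2-furyl member, an ethyl group in the ethyl member. This group sits directly on N3, an atom whose bonds change, on both sides of each reaction. On the left-hand side N3 carries it at the end of the chain opposite O4; on the right-hand side it shares N3 with Si2.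

Lower means more negative or less positive, and a lower member is named only where the two differ by more than 1.0 kcal/mol; the structures of reactants and products were optimised once, at B3LYP-D3(BJ)/def2-SVP, and their harmonic frequencies come from that level too; right-hand side less left-hand side, taken between the reactant and the product, each at its lowest located minimum: that is either member's reaction energy; the reaction energies compared come from the single level B3LYP-D3(BJ)/def2-SVP, for the gas phase; in the free energies the temperature is 298.15 K and each molecule is an ideal gas at 1 atm.

The 2-furyl member's reaction energy in electronic energy amounts to 4.7 kcal/mol, the ethyl member's to -2.1 kcal/mol; the two differ by 6.8 kcal/mol, with the ethyl member the lower.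

For the reaction energy in free energy the calculation returns 5.8 kcal/mol for the 2-furyl member and -1.6 kcal/mol for the ethyl member, so that the ethyl member lies 7.4 kcal/mol lower.

On paper, the ethyl member's reaction forwards and the 2-furyl member's backwards add up to an exchange, whose energy is the ethyl member's reaction energy less the 2-furyl member's.

From electronic energy to free energy, +1.1 kcal/mol is the shift of the 2-furyl member's reaction energy and +0.5 kcal/mol that of the ethyl member's; the difference reads -6.8 kcal/mol in electronic energy and -7.4 kcal/mol in free energy and so changes by 0.6 kcal/mol.

From 35 reactions of this class 32 pairs were formed and counted: one reaction energy shifts by 1.3 kcal/mol and a pair's difference by 0.2 kcal/mol (median sizes); in eight pairs out of ten the difference changes by 0.6 kcal/mol at most; 20 pairs can be ranked in electronic energy, and in free energy the ranking is unchanged in 17, reversed in none and lost, as too close, in 3; this pair is part of that count.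

Looking ahead to the next pair of this class, take the difference as it stands in electronic energy and use that value in free energy: eight pairs out of ten stay within 0.6 kcal/mol; in 17 of the 20 ranked pairs the lower member stays the same; single reaction energies are shifted at least twice as much, 1.3 kcal/mol against 0.2 kcal/mol in the median; whether the harmonic treatment is right in itself, these counts do not say.

In this pair the difference changes by 0.6 kcal/mol, within the rule's 0.6 kcal/mol; the ethyl member stays the lower member, in electronic energy and in free energy.

How often such an estimate holds was counted on some computed cases of the class; for further cases it may hold less often.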